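What does it cost to make the one new carbon-carbon bond in this step? Let us put the reaction on the board: `c1(ccccc1)C[C@H](CS)C(=O)N1[CH:4]C(C)(C)SC1.[CH2:6]=[CH:1]C(=O)OC>>[C@H:4]1(N(C([C@@H](CS)Cc2ccccc2)=O)CSC1(C)C)[CH2:6][CH:1]C(OC)=O`. On the left stand the substrate and the methyl acrylate. The substrate holds a five-membered ring of sulfur, nitrogen and three carbons. The ring nitrogen carries a carbonyl group, and the chain behind that carbonyl holds a thiol and a benzyl group. C4 is bonded to the ring nitrogen and to the ring carbon with two methyl groups, and it bears the unpaired electron. In the methyl acrylate, C1 carries the ester group and C6 is the methylene end of the double bond.

The change drawn is an addition of a carbon radical to an alkene with an acceptor group. Between the two sides of the board, the new bond C4-C6 forms and C6-C1 turns into a single bond, which leaves the unpaired electron on C1, beside the ester group. How near must C4 come to C6 at the saddle point, and how much has C6-C1 stretched there? We take the alkene in the reactants: it has a C6-C1 length of 1.33 Å at the start of the path. The saddle point shows a C4-C6 length of 2.27 Å at the transition state and a C6-C1 distance of 1.36 Å at the transition state. In the product we find C4-C6 of length 1.55 Å at the end of the path and a C6-C1 distance of 1.48 Å at the end of the path.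

Now the height of the step. The zero is the partners' complex, in gas-phase electronic energy. The source of both geometries and energies is OrbMol v2 (a neural network potential). The step faces a 4.6 kcal/mol barrier. What about the far side of the step? The computation shows a -22.1 kcal/mol reaction energy between the minima at either end. Just one starting conformer and arrangement of the partners was followed. The potential was built to copy ωB97M-V/def2-TZVPD.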